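The reacting atoms and what sits on them can be read off the reaction as drawn: `[CH:3]#[N+:5][NH-:8].c1cncc([C:1]#[CH:9])c1>>c1cncc(-[c:1]2[cH:3][n:5][nH:8][cH:9]2)c1`. The step drawn here, read from left to right, is a 1,3-dipolar cycloaddition of a nitrile imine to an alkyne.

The nitrile imine is a chain of three atoms that carries hydrogen alone. C3 bears one hydrogen and is triply bonded to N5. N5 bears no hydrogen, carries the formal positive charge and is singly bonded to N8. N8 bears one hydrogen and carries the formal negative charge. No carbon substituent stands on either end of this chain.

The alkyne is a pyridine with an ethynyl group on the ring carbon meta to the ring nitrogen. C1 is the internal alkyne carbon, joined directly to the pyridine ring. C9 is the terminal alkyne carbon and bears one hydrogen. The bonds of the pyridine ring stay as drawn, and its nitrogen takes part in no bond change.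

Two bonds form. C3-C1 joins the carbon end of the nitrile imine to the substituted alkyne carbon, and N8-C9 joins the nitrogen end to the terminal alkyne carbon. C3-N5 and C1-C9, each drawn triple in its reactant, are both ring bonds in the product.

The product is a pyrazole, a new ring of five atoms. In it C1 bears the pyridine ring, C3 and C9 bear one hydrogen each, N8 keeps its hydrogen and N5 bears none, and neither formal charge remains.

On geometries from B3LYP-D3(BJ)/def2-SVP throughout: electronic energies in the gas phase, with barriers from the separated molecules. The barrier of this step: 12.0 kcal/mol at B3LYP/def2-SVP; 6.8 kcal/mol at B3LYP-D3(BJ)/def2-SVP; the move, -5.2 kcal/mol. Its class, 103 steps computed alike, has a median of -5.8 kcal/mol for that change, with eight of ten from -7.5 kcal/mol to -4.8 kcal/mol: this step lies inside that span. What to allow for on a next step of this class computed alike: 1.7 kcal/mol around the barrier at B3LYP/def2-SVP with the class's median added, as in eight of ten or more of these steps. On this step itself 12.0 kcal/mol with the median added gives 6.2 kcal/mol, 0.6 kcal/mol from the 6.8 kcal/mol at B3LYP-D3(BJ)/def2-SVP: within that allowance; without the median added the miss is 5.2 kcal/mol; this step is itself among the 103 steps counted.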